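Which groups sit on the reacting atoms? Look at the step as drawn, `O=[N+]([O-])c1ccc([S-:8])cc1.C=C[CH2:4][F:5]>>C=C[CH2:4][S:8]c1ccc([N+](=O)[O-])cc1.[F-:5]`. C4 is a methylene carbon that carries F5 and a vinyl group. S8 bears the negative charge and stands on a benzene ring, with a nitro group para to it. Two bonds change: S8-C4 forms and C4-F5 breaks. The step drawn here, read from left to right, is a bimolecular nucleophilic substitution of an alkyl halide by an anion.

What has to be known first is how high this step stands. From the structures one would expect the vinyl group next to C4 to help, with the partly formed and partly broken bonds at the transition state overlapping the double bond. The forecaster reasoned that fluoride should be a poor leaving group on a strong, short bond. A large, polarizable sulfur should be good at this attack, but the para nitro group should draw charge from it and make it less nucleophilic. The forecaster argued that a polar continuum would already stabilise the separated ions and that the transition state would gain little. The forecaster judged that the vinyl group would only temper the cost of the leaving group.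

And the end of the step? The forecaster reasoned that a strong carbon-fluorine bond would be traded for a weaker carbon-sulfur bond. It reasoned that charge would move from a delocalized thiolate onto a small fluoride and that the continuum would solvate that fluoride strongly. It concluded that these terms would nearly cancel, and it expected the step to run downhill.

All of that is reasoning from a drawing. What does a barrier count, and from where? Unless something else is named, barriers are counted from the separated molecules and given in electronic energy, in a conductor-like polarizable continuum model of acetonitrile, at ωB97M-V/def2-TZVP//B3LYP-D3(BJ)/ma-def2-SVP (with p functions on hydrogen); the geometries were optimised in that medium too. On those terms the calculation finds a barrier of 26.2 kcal/mol in electronic energy above the separated molecules at ωB97M-V/def2-TZVP//B3LYP-D3(BJ)/ma-def2-SVP (with p functions on hydrogen) in a conductor-like polarizable continuum model of acetonitrile. The blind forecast of 24.0 kcal/mol for the barrier in electronic energy above the separated molecules at ωB97M-V/def2-TZVP//B3LYP-D3(BJ)/ma-def2-SVP (with p functions on hydrogen) in a conductor-like polarizable continuum model of acetonitrile lies 2.2 kcal/mol under the calculated value.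

From where else can the count start? The two partners can first settle into a complex, and that minimum at the reactant end of the path is a starting point of its own. From that minimum the same saddle point shows a barrier of 30.5 kcal/mol in electronic energy above the complex of the two partners at ωB97M-V/def2-TZVP//B3LYP-D3(BJ)/ma-def2-SVP (with p functions on hydrogen) in a conductor-like polarizable continuum model of acetonitrile. How far apart do the two zeros lie? Counted from the complex of the two partners the barrier in electronic energy at B3LYP-D3(BJ)/ma-def2-SVP (with p functions on hydrogen) in a conductor-like polarizable continuum model of acetonitrile is 4.9 kcal/mol higher than counted from the separated molecules. One caution: in a basis of this size each partner borrows the other's basis functions once the two are close, which lowers the complex and the transition state by a few kcal/mol against the separated molecules (basis-set superposition).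

What changes if the structures stay as they are and only the energy is evaluated anew? With the saddle point and the minima on both sides kept as optimised at B3LYP-D3(BJ)/ma-def2-SVP (with p functions on hydrogen), the barrier in electronic energy above the separated molecules in a conductor-like polarizable continuum model of acetonitrile comes to 17.9 kcal/mol at B3LYP-D3(BJ)/ma-def2-SVP (with p functions on hydrogen), 20.0 kcal/mol at B3LYP-D3(BJ)/def2-TZVP, 29.3 kcal/mol at M06-2X/def2-TZVP, 24.4 kcal/mol at PBE0-D3(BJ)/def2-TZVP and 26.2 kcal/mol at ωB97M-V/def2-TZVP.

And what does the medium contribute to the climb? Going from the gas phase to a conductor-like polarizable continuum model of dichloromethane at B3LYP-D3(BJ)/ma-def2-SVP (with p functions on hydrogen), both on the geometries optimised in a conductor-like polarizable continuum model of acetonitrile, in electronic energy, lowers the barrier, counted from the separated molecules, by 1.6 kcal/mol. Next, going from the gas phase to a conductor-like polarizable continuum model of acetonitrile at B3LYP-D3(BJ)/ma-def2-SVP (with p functions on hydrogen), both on the geometries optimised in a conductor-like polarizable continuum model of acetonitrile, in electronic energy, lowers the barrier, counted from the separated molecules, by 1.8 kcal/mol. Last, going from the gas phase to a conductor-like polarizable continuum model of water at B3LYP-D3(BJ)/ma-def2-SVP (with p functions on hydrogen), both on the geometries optimised in a conductor-like polarizable continuum model of acetonitrile, in electronic energy, lowers the barrier, counted from the separated molecules, by 1.9 kcal/mol. At this level, then, the transition state gains more from the continuum than the forecaster expected, and slightly more than the separated molecules do.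

Where does the step lead, once the fluoride has left? The calculation finds a 4.5 kcal/mol reaction energy in electronic energy between the minima at the two ends of the path at ωB97M-V/def2-TZVP//B3LYP-D3(BJ)/ma-def2-SVP (with p functions on hydrogen) in a conductor-like polarizable continuum model of acetonitrile. The same path shows a -0.7 kcal/mol reaction energy in electronic energy between the minima at the two ends of the path at B3LYP-D3(BJ)/ma-def2-SVP (with p functions on hydrogen) in a conductor-like polarizable continuum model of acetonitrile. The two sides show a 2.9 kcal/mol reaction energy in electronic energy between the separate, relaxed molecules of the two sides at ωB97M-V/def2-TZVP//B3LYP-D3(BJ)/ma-def2-SVP (with p functions on hydrogen) in a conductor-like polarizable continuum model of acetonitrile. The blind forecast of -3.0 kcal/mol for the reaction energy in electronic energy between the separate, relaxed molecules of the two sides at ωB97M-V/def2-TZVP//B3LYP-D3(BJ)/ma-def2-SVP (with p functions on hydrogen) in a conductor-like polarizable continuum model of acetonitrile lies 5.9 kcal/mol under the calculated value.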